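Bonds to make and break in `Fc1cccc([C:4]#[CH:1])c1.C[S:5][OH:8]>>C[S@:5]([C:4](c1cccc(F)c1)=[CH2:1])=[O:8]`: C1-H8 and C4-S5 form, O8-H8 breaks. As drawn, from left to right, this step is a syn addition of a sulfenic acid to an alkyne over five centres, giving the vinyl sulfoxide.

Notes on the partners. The alkyne `[CH:1]#[C:4]c1cccc(F)c1` is terminal: C1 is the end carbon and carries one hydrogen, while C4 is the inner carbon and carries the aryl ring. That ring has a fluorine meta to the alkyne substituent. C1-C4 is drawn as a triple bond here. The other partner is the sulfenic acid `C[S:5][OH:8]`, a small molecule: S5 carries a methyl group and a single bond to O8, and O8 carries H8 as its one hydrogen. Both reacting ends of the acid go to the alkyne: H8 to the end carbon, S5 to the inner one. In the product `[CH2:1]=[C:4](c1cccc(F)c1)[S@@:5](C)=[O:8]`, C1-C4 is drawn as a double bond and C1 is a methylene end. C4 now bears the aryl ring and S5. S5 is a stereocentre with methyl, C4 and O8 on it, and the sulfur-oxygen bond is drawn double.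

Electronic energies in the gas phase, barriers from the separated molecules; both levels on geometries from B3LYP-D3(BJ)/def2-SVP. This step's barrier reads 13.1 kcal/mol at M06-2X/def2-TZVP and 12.4 kcal/mol at ωB97M-V/def2-TZVP, a move by -0.7 kcal/mol. In its class 338 steps are computed alike, median move -0.6 kcal/mol; eight of ten moves range from -1.1 kcal/mol to -0.3 kcal/mol: this step lies inside that span. For a next step of this class computed alike, add the class's median to its barrier at M06-2X/def2-TZVP and allow 0.5 kcal/mol either way for the barrier at ωB97M-V/def2-TZVP: eight of ten or more of the counted steps lay inside. With no median added, this step's two barriers, 13.1 kcal/mol and 12.4 kcal/mol, are 0.7 kcal/mol apart; after the median is added the sum, 12.5 kcal/mol, stands 0.1 kcal/mol away, within the allowance. The 338 steps counted include this step.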